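`C/[N:9]=[N+:5](\C)[N-:7]C1CC1.FC[C:4]#[CH:2]>>C[N:9]1[N:5](C)[N:7](C2CC2)[CH:2]=[C:4]1CF`

`CC(=O)[N-:7]/[N+:5](C)=[N:9]/C.FC[C:4]#[CH:2]>>CC(=O)[N:7]1[N:5](C)[N:9](C)[C:4](CF)=[CH:2]1`

Taken from left to right as drawn, the one reaction is a 1,3-dipolar cycloaddition of an azimine to an alkyne and so is the other.

The two reactions differ at one place: the group on N7 is a cyclopropyl ring in the cyclopropyl member and an acetyl group in the acetyl member. On the left-hand side of each reaction stand two molecules. One is an azimine, a chain of the three nitrogens N9, N5 and N7, with a methyl group on N9, another on N5 and the varied group on N7; it is drawn with a positive charge on N5 and a negative charge on N7. The other is an alkyne, whose triple bond C4-C2 carries a fluoromethyl group on C4 and a hydrogen on C2. On the right-hand side stands one molecule, a five-membered ring of N9, N5, N7, C2 and C4, drawn with no formal charges. Two bonds form, N9-C4 and N7-C2, and no bond is drawn as broken outright. N9-N5, drawn double on the left, drops to a single bond, and C4-C2 is a double bond on the right. The atom bonded to N7 is a ring carbon in the cyclopropyl member and the carbonyl carbon in the acetyl member. On both sides that group stands on N7 itself, and N7 is an atom of the new N7-C2 bond.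

For both members the reaction energy is taken between the separate, relaxed molecules of the two sides, right-hand side less left-hand side; two reaction energies within 1.0 kcal/mol of each other are too close to call; otherwise the more negative one is named as the lower; structures are not part of the comparison: reactants and products are those optimised at B3LYP-D3(BJ)/def2-SVP for both levels; the four reaction energies are electronic energies, computed for the gas phase. The cyclopropyl member's reaction energy at M06-2X/def2-TZVP amounts to -56.2 kcal/mol, the acetyl member's to -64.6 kcal/mol, so that the acetyl member lies 8.4 kcal/mol lower. At ωB97M-V/def2-TZVP the cyclopropyl member shows a reaction energy of -58.9 kcal/mol, the acetyl member one of -67.2 kcal/mol; the difference comes to 8.3 kcal/mol, and the lower value belongs to the acetyl member. On paper, the acetyl member's reaction forwards and the cyclopropyl member's backwards add up to an exchange, whose energy is the acetyl member's reaction energy less the cyclopropyl member's. From M06-2X/def2-TZVP to ωB97M-V/def2-TZVP, -2.7 kcal/mol is the shift of the cyclopropyl member's reaction energy and -2.6 kcal/mol that of the acetyl member's: the difference goes from -8.4 kcal/mol to -8.3 kcal/mol, a change of 0.1 kcal/mol. For this class the count runs over 570 pairs, which draw on 377 reactions: the median sizes are 2.8 kcal/mol for the shift of a reaction energy and 0.3 kcal/mol for the change of a difference; in eight pairs out of ten the change stays at 0.7 kcal/mol or less; for the 473 pairs that can be ranked at M06-2X/def2-TZVP, the ranking at ωB97M-V/def2-TZVP is the same in 444, reversed in none and too close to call in 29; that count includes this pair. Looking ahead to the next pair of this class, the difference at M06-2X/def2-TZVP is kept as the estimate at ωB97M-V/def2-TZVP, with 0.7 kcal/mol either way covering eight cases out of ten; of the 473 ranked pairs the ranking survives in 444; for a single reaction energy the median shift is 2.8 kcal/mol, two times the difference's 0.3 kcal/mol or more; whether either level is right in itself, these counts do not say. Carried over unchanged, this pair's difference would be off by 0.1 kcal/mol, within the 0.7 kcal/mol allowed; and the acetyl member keeps the lower reaction energy from M06-2X/def2-TZVP to ωB97M-V/def2-TZVP.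

How often such an estimate holds was counted on some computed cases of the class; for further cases it may hold less often.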